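At the reactant end of the path stand two separate molecules, each with its bonds as drawn. One is the nitrile oxide `[O-][N+]#CC(F)(F)F`, the other the alkene `FC(F)C1=CCCCC1`. With labels on the reacting atoms, the step is written `FC(F)(F)[C:3]#[N+:2][O-:7].FC(F)[C:8]1=[CH:9]CCCC1>>FC(F)[C@:8]12CCCC[C@H:9]1[O:7][N:2]=[C:3]2C(F)(F)F`. The step drawn here, read from left to right, is a 1,3-dipolar cycloaddition of a nitrile oxide to an alkene. In the nitrile oxide, the three atoms C3, N2 and O7 form a chain with N2 at its centre. C3 is joined to N2 by a triple bond and also carries the trifluoromethyl group, while O7 is bonded to N2 alone. N2 bears a formal positive charge and O7 a formal negative charge. The alkene is a ring of six carbon atoms. C8 and C9 share the double bond, C8 carries the difluoromethyl group, C9 carries a hydrogen, and the other four ring atoms are methylene groups. The labels fix which atom meets which: the two ends of the chain, C3 and O7, go to C8 and C9 respectively. Two bonds form, C3-C8 and O7-C9. C8-C9 drops to a single bond, and C3-N2, triple as drawn on the left, is double as drawn on the right. The product `FC(F)[C@:8]12CCCC[C@H:9]1[O:7][N:2]=[C:3]2C(F)(F)F` holds two rings, one of six atoms and one of five, and they share one bond. The new ring runs through C3, N2, O7, C9 and C8, and the formal charges are gone from the drawing. Here the level is B3LYP-D3(BJ)/def2-SVP in the gas phase, energies are told in electronic energy and a barrier is measured from the complex of the two partners, save where something else is named. The bond orders are of Wiberg's kind, in the IAO basis. What distances and bond orders do C3-C8 and O7-C9 show on the climb? Once 25% of the stretch of the path in which the bonds change lies behind, the electronic energy at B3LYP-D3(BJ)/def2-SVP in the gas phase has come to 14.1 kcal/mol above the complex of the two partners; C3-C8 measures 2.29 Å (bond order 0.22), O7-C9 measures 2.45 Å (0.16). Where does the transition state lie? The transition state is reached at 30% of the stretch of the path in which the bonds change. How far have the bond changes come there? Judged by how far the bond changes have come at the transition state, 26% on average (under 40% early, over 60% late), the transition state is early; the per cent of the stretch says where it lies on the way, which is another measure. How high is the barrier? The calculation gives a barrier that comes to 14.4 kcal/mol above the complex of the two partners, in electronic energy at B3LYP-D3(BJ)/def2-SVP in the gas phase; beside it stands a barrier that comes to 17.7 kcal/mol above the complex of the two partners, in electronic energy at ωB97M-V/def2-TZVP//B3LYP-D3(BJ)/def2-SVP in the gas phase. What do C3-C8 and O7-C9 show past the transition state? Once 99% of the stretch of the path in which the bonds change lies behind, the electronic energy at B3LYP-D3(BJ)/def2-SVP in the gas phase has come to 29.9 kcal/mol below the complex of the two partners; C3-C8 measures 1.58 Å (bond order 0.94), O7-C9 measures 1.63 Å (0.82). At 99% of that stretch the path is not yet at its end: the energy there lies 11.4 kcal/mol above the minimum at the product end of the path. The step as a whole comes with a reaction energy that comes to -41.3 kcal/mol between the minima at the two ends of the path, in electronic energy at B3LYP-D3(BJ)/def2-SVP in the gas phase. B3LYP-D3(BJ)/def2-SVP puts this step's reaction energy too high: on the same geometries ωB97M-V/def2-TZVP gives -50.3 kcal/mol.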